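`Clc1ccc([N:2]=[N+:3]=[N-:8])cc1.C/[CH:1]=[CH:6]/C=O>>C[C@H:1]1[N:8]=[N:3][N:2](c2ccc(Cl)cc2)[C@@H:6]1C=O`

`C[Si](C)(C)[N:2]=[N+:3]=[N-:8].C/[CH:1]=[CH:6]/C=O>>C[Si](C)(C)[N:2]1[N:3]=[N:8][C@@H:1](C)[C@@H:6]1C=O`

Each of the two reactions drawn here, read from left to right, is a 1,3-dipolar cycloaddition of an azide to an alkene.

The single change between the two structures is the group on N2: the 4-chlorophenyl member carries a 4-chlorophenyl ring there, the trimethylsilyl member a trimethylsilyl group. Each reaction pairs an organic azide with the same alkene partner. The azide is a chain of three nitrogen atoms, N2, N3 and N8, drawn with double bonds N2-N3 and N3-N8, a formal positive charge on N3 and a formal negative charge on N8. The alkene partner is crotonaldehyde: a C6-C1 double bond with an aldehyde group on C6 and a methyl group on C1, these two groups trans across it. In both members two new bonds form, N2-C6 and N8-C1, and no bond breaks as drawn. The C6-C1 double bond drops to a single bond, and N2-N3 drops to a single bond. The varied group stands directly on N2, an atom that gains a bond in the reaction. It is joined to N2 through a ring carbon in the 4-chlorophenyl member, with the chlorine para to that carbon, and through silicon, which also holds three methyl groups, in the trimethylsilyl member. Each product is a neutral five-membered triazoline ring of N2, N3, N8, C1 and C6, drawn with a double bond between N3 and N8.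

No structure is optimised anew for either level: the geometries are those of B3LYP-D3(BJ)/def2-SVP; all barriers here are electronic energies in the gas phase; which barrier is the lower is said only for gaps over 1.0 kcal/mol; the two barriers have the same kind of zero: the separated molecules. At B3LYP-D3(BJ)/def2-SVP the calculation gives 12.8 kcal/mol for the 4-chlorophenyl member and 14.1 kcal/mol for the trimethylsilyl member; the gap is 1.3 kcal/mol, and the lower barrier is the 4-chlorophenyl member's. The 4-chlorophenyl member's barrier stands at 19.4 kcal/mol and the trimethylsilyl member's at 21.0 kcal/mol at ωB97M-V/def2-TZVP, a gap of 1.6 kcal/mol with the 4-chlorophenyl member as the lower. Set against B3LYP-D3(BJ)/def2-SVP, ωB97M-V/def2-TZVP moves the 4-chlorophenyl member's barrier by +6.6 kcal/mol and the trimethylsilyl member's by +6.9 kcal/mol; the trimethylsilyl member's barrier less the 4-chlorophenyl member's makes a gap of +1.3 kcal/mol before the change and of +1.6 kcal/mol after, a move of 0.3 kcal/mol. With 490 pairs of 505 reactions of this class counted, the same change of level moves a barrier by 6.2 kcal/mol in the median and a pair's gap by 0.4 kcal/mol, sizes without sign; eight of ten gaps move by 0.8 kcal/mol or less; where the gap is called at B3LYP-D3(BJ)/def2-SVP, in 278 pairs, the order holds at ωB97M-V/def2-TZVP in 240, turns in none and is too close to call in 38; this pair is among those counted. If a further pair of this class is in question, take the gap at B3LYP-D3(BJ)/def2-SVP as the estimate of the gap at ωB97M-V/def2-TZVP, usually to within 0.8 kcal/mol; a single barrier is another matter: its median move, 6.2 kcal/mol, is at least twice the gap's, 0.4 kcal/mol; none of these numbers says how accurate either level is. For this pair the gap's move is 0.3 kcal/mol: within the 0.8 kcal/mol that covers eight cases of ten; the 4-chlorophenyl member has the lower barrier at B3LYP-D3(BJ)/def2-SVP and at ωB97M-V/def2-TZVP alike: the order holds.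

How often such an estimate holds was counted on some computed cases of the class; for further cases it may hold less often.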